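The groups on the reacting atoms can be read straight off the drawing: `N#Cc1cccc([C:8]2=[C:3](C(F)(F)F)[CH2:4][O:5][C:9](=O)[CH2:1]2)c1>>N#Cc1cccc([C:8]([C:3](C(F)(F)F)=[CH2:4])=[CH2:1])c1.O=[C:9]=[O:5]`. The starting material `N#Cc1cccc([C:8]2=[C:3](C(F)(F)F)[CH2:4][O:5][C:9](=O)[CH2:1]2)c1` is a six-membered ring of five carbons and one oxygen, and that ring holds a cyclic ester. C8 bears a phenyl ring with a cyano group meta to the point of attachment. C3, joined to C8 by the ring double bond, bears a trifluoromethyl group. C4 is a methylene group; it stands next to C3 and is joined to the ester oxygen O5. C1 is a second methylene group, and it stands between C8 and the carbonyl carbon C9. C9 carries the carbonyl oxygen, which has no label in the drawing, and it is bonded to O5 as well.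

As drawn, from left to right, this step is a retro-hetero-Diels-Alder loss of carbon dioxide from a 3,6-dihydro-2-pyranone to a diene.

On the right of the arrow stand two molecules: the diene `[CH2:1]=[C:8]([C:3](=[CH2:4])C(F)(F)F)c1cccc(C#N)c1` and carbon dioxide `O=[C:9]=[O:5]`. Two ring bonds break, C1-C9 and C4-O5. These are the two bonds that tie C9, O5 and the carbonyl oxygen to the rest of the ring, so those three atoms leave as carbon dioxide. In the same step O5-C9 rises to a double bond. The four carbons C1, C8, C3 and C4 stay joined as one open chain, and their bonds change only in order. C1-C8 rises to a double bond, C3-C4 rises to a double bond, and C8-C3 drops to a single bond. The one double bond of the ring, in the middle of that chain, has thus given way to a double bond at each end of it. C1 and C4 become the two methylene ends of the diene. The aryl ring stays on C8 and the trifluoromethyl group stays on C3. Both groups therefore sit on the inner carbons of the diene, on neighbouring atoms, and the two methylene ends carry hydrogen alone.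

At B3LYP-D3(BJ)/def2-SVP in the gas phase: electronic energies, counted from the minimum at the reactant end of the path; a bond's progress is the share made of its change in Wiberg bond order between the path's two ends. The barrier comes to 37.8 kcal/mol, the reaction energy to -3.4 kcal/mol. The saddle point in numbers: C1-C9 1.77 Å (bond order 0.61) and C4-O5 2.18 Å (bond order 0.27). 54%: so far, on the mean, the two breaking bonds have come at the saddle point; over 409 steps of the class, computed alike, the median is 53%, and the middle eight tenths run from 50% to 56%: this step lies inside that span. Of these steps the half with a reaction energy of -0.4 kcal/mol or under has its saddle points at a median of 53%, the other half at 54%: within a point of each other: in this class the two halves do not part; this step is of the half with the lower reaction energies. From class to class: of the 87 classes computed alike, the third whose median reaction energies are the most downhill (-107.9 kcal/mol to -31.5 kcal/mol) has its classes' saddle points at a median of 27%, the middle third 39%, the third at the uphill end (-9.5 kcal/mol to +39.7 kcal/mol) 51%; this step's class, at -0.4 kcal/mol, is of the last third; for related steps textbooks know this direction, the more downhill the earlier the saddle point, as the Hammond postulate. In 0 of every 100 steps of this step's class the bond that stands in C1-C9's place is further along at the saddle point than the one in C4-O5's, in 100 the other way round; in 0 the two are level or no call can be made; in this step C4-O5 is the further along. In this step's class the bonds have come within 3 points of the class's median in eight of ten or more of the steps: so much to allow for on a next step of the class.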